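`C/[C:5]([N:8](C)[CH3:9])=[NH+:1]/[N-:2]N`

Two bonds carry this step: C9-N2 forms and C9-N8 breaks. In the reactant `C/[C:5]([N:8](C)[CH3:9])=[NH+:1]/[N-:2]N` the methyl carbon C9 is one of two methyl groups on the amine nitrogen N8, which is bonded to C5. C5 is drawn with a double bond to N1, a nitrogen with a hydrogen and a positive formal charge. N1 is bonded to N2, which has a negative formal charge and holds a terminal amino group. The methyl group therefore leaves N8 and arrives at N2, the chain N8, C5, N1, N2 lying between its start and its goal. In the product `C/[C:5](=[N:8]\C)[NH:1][N:2](N)[CH3:9]` N2 bears C9 and no formal charges remain. The skeleton adjusts in the same step. C5-N8 rises to a double bond, and N1-C5 drops to a single bond. N8 keeps its other methyl group, and N1 keeps its hydrogen.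

How high is the barrier for moving a methyl group from one nitrogen to another within one molecule, and what is the energy of the product against the reactant? How much does each answer depend on the level at which the energy is evaluated? The convention comes ahead of any energy: the level is B3LYP-D3(BJ)/def2-SVP in the gas phase and the energies are given in electronic energy, unless something else is named; a barrier is counted from the minimum at the reactant end of the path. The saddle point and the two minima were optimised at this level, and the other levels are single points on those structures. At the geometry's own level the methyl shift has a barrier in electronic energy above the minimum at the reactant end of the path at B3LYP-D3(BJ)/def2-SVP in the gas phase that comes to 48.7 kcal/mol. The calculation gives a reaction energy of -18.7 kcal/mol in electronic energy between the minima at the two ends of the path at B3LYP-D3(BJ)/def2-SVP in the gas phase. With the dispersion term left out, the same structures show a barrier in electronic energy above the minimum at the reactant end of the path at B3LYP/def2-SVP//B3LYP-D3(BJ)/def2-SVP in the gas phase that comes to 49.7 kcal/mol. Beside it stands a reaction energy of -19.0 kcal/mol in electronic energy between the minima at the two ends of the path at B3LYP/def2-SVP//B3LYP-D3(BJ)/def2-SVP in the gas phase. The remaining level yields a barrier in electronic energy above the minimum at the reactant end of the path at M06-2X/def2-TZVP//B3LYP-D3(BJ)/def2-SVP in the gas phase that comes to 51.1 kcal/mol. For the two minima it returns a reaction energy of -22.5 kcal/mol in electronic energy between the minima at the two ends of the path at M06-2X/def2-TZVP//B3LYP-D3(BJ)/def2-SVP in the gas phase. As for the shift, going from B3LYP-D3(BJ)/def2-SVP to M06-2X/def2-TZVP//B3LYP-D3(BJ)/def2-SVP, in electronic energy in the gas phase, raises the barrier, counted from the minimum at the reactant end of the path, by 2.4 kcal/mol.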